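Student: How high is the barrier when `OC1C[CH2:5][N:4]1[OH:6]` meets `C=N` to give `NCCCC(O)N=O`, and what does the saddle point look like?

Tutor: Let us begin with somebody who saw only the drawings. The forecaster thought at once of a cyclic group transfer in which six atoms take part. The forecaster reasoned that opening the four-membered ring should help the step. It reasoned further that turning the hydroxylamine unit into a nitroso group would be a favourable change. In the forecaster's view the imine nitrogen should be basic enough to accept a hydrogen, and the imine carbon would be a good terminus for the new carbon-carbon bond. Against this, the forecaster argued that several bonds would have to reorganise at once, so the barrier was expected to be neither small nor high. On the hydrogen, the forecaster assumed an exothermic step, so it expected the saddle point to come while H6 would still sit closer to oxygen than to nitrogen. The oxygen-hydrogen bond was expected to be only somewhat stretched, and the nitrogen-hydrogen contact was expected to be still long. The forecaster judged that the transition state would be central.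

Now read the labelled reaction yourself: `OC1C[CH2:5][N:4]1[OH:6].[NH:3]=[CH2:7]>>OC(C[CH2:5][CH2:7][NH2:3])[N:4]=[O:6]`. Between reactants and product, C7-C5 forms and N3-H6 forms. C5-N4 breaks, which opens the four-membered ring, and O6-H6 breaks. N4-O6 rises to a double bond, and C7-N3 drops to a single bond. The six reacting atoms C5, N4, O6, H6, N3 and C7 make up a ring at the transition state.

What does that ring look like in the calculation? The optimised geometry has 2.53 Å for C7-C5 and 1.08 Å for N3-H6 and 2.04 Å for C5-N4 and 1.51 Å for O6-H6 at the transition state. To go from lengths to bonding we need a convention: the bond orders are of Wiberg's kind, in the IAO basis and the charges are IAO charges, at B3LYP-D3(BJ)/def2-SVP on the data set's geometries. For the hydrogen, the calculation gives a bond order of 0.69 for N3-H6 at the transition state and a bond order of 0.20 for O6-H6. For the carbon skeleton, it gives a bond order of 0.24 for C7-C5 and a bond order of 0.57 for C5-N4. On how far the two bonds to hydrogen have come: N3-H6 has made 78% of its change in bond order, and O6-H6 has made 82% of its change in bond order. The skeleton can be put in the same terms: C7-C5 has made 24% of its change in bond order, and C5-N4 has made 43% of its change in bond order. Over the whole ring, on average the four forming and breaking bonds stand at 57% of their change in bond order.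

Next the energies, and a word on how they are counted: the level is B3LYP-D3/TZVP in the gas phase and the energies are given in electronic energy, unless something else is named; a barrier is counted from the separate reactants, each as the data set optimised it on its own. The energies are the RGD1 data set's own, at B3LYP-D3/TZVP; the set assigned the saddle point to this reaction with a trained classifier and reports no path followed from it at a DFT level; bond orders and charges are ours, at B3LYP-D3(BJ)/def2-SVP on the data set's geometries. For the forward step the calculation gives a barrier of 40.3 kcal/mol in electronic energy at B3LYP-D3/TZVP in the gas phase (above the separate reactants, each as the data set optimised it on its own). Setting the two sides against each other, it gives a reaction energy of -27.9 kcal/mol in electronic energy at B3LYP-D3/TZVP in the gas phase (between the molecules of the two sides, each as the data set optimised it on its own). For the way back it gives a reverse barrier of 68.2 kcal/mol in electronic energy at B3LYP-D3/TZVP in the gas phase (above the product as the data set optimised it on its own).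

Now we can go through the guesses item by item. On the height: the blind forecast of 28.0 kcal/mol for the barrier in electronic energy at B3LYP-D3/TZVP in the gas phase (above the separate reactants, each as the data set optimised it on its own) came out 12.3 kcal/mol too low. On the new bond to hydrogen: the blind forecast of 1.32 Å for N3-H6 at the transition state came out 0.24 Å too long. On the old bond to hydrogen: the forecast of 1.14 Å for O6-H6 came out 0.37 Å too short. On the look of the saddle point: the blind forecast that the transition state would be central holds: the saddle point is central. A second calculation, at the more reliable ωB97M-V/def2-TZVP//B3LYP-D3(BJ)/def2-SVP and with each molecule at its lowest located minimum, gives this step a forward barrier of 52.7 kcal/mol.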